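In the reaction as drawn, `C[C@:4]1(c2ccccc2Cl)[CH2:1][C:3](=O)[O:7]1>>C[C:4](c1ccccc1Cl)=[CH2:1].O=[C:3]=[O:7]`, a methyl group and an ortho-chlorophenyl group sit on C4, the carbon that also carries the ring oxygen O7, and the neighbouring atom C1 is a methylene carbon. The step drawn here, read from left to right, is a loss of carbon dioxide from a beta-lactone ([2+2] cycloreversion to an alkene). The reactant, `C[C@:4]1(c2ccccc2Cl)[CH2:1][C:3](=O)[O:7]1`, contains a ring of four members. Within that ring, C3 is the carbonyl carbon, bonded to C1 and to O7 and carrying an exocyclic oxygen. C4 bears no hydrogen and is a stereocentre as drawn. The product side holds two separate molecules, and every species on both sides is drawn neutral. The alkene `[CH2:1]=[C:4](C)c1ccccc1Cl` has C1 as its methylene end and C4 as its other alkene carbon, which is no stereocentre. Carbon dioxide, `O=[C:3]=[O:7]`, has C3 at its centre, with O7 as one of its two oxygens. Two bonds break: C1-C3 and C4-O7. C1-C4, a single bond in the ring, rises to a double bond. O7-C3, also a single bond in the ring, rises to a double bond. No new bond joins atoms that stood apart in the reactant: each double bond of the product side lies between atoms already bonded there. All energies are electronic energies in the gas phase; a reaction energy is the difference between the separate, relaxed molecules of the two sides; both levels are run on one set of geometries, from B3LYP-D3(BJ)/def2-SVP. This step's reaction energy is -5.7 kcal/mol at B3LYP-D3(BJ)/def2-SVP and -12.1 kcal/mol at B3LYP-D3(BJ)/def2-TZVP: the reaction energy shifts by -6.4 kcal/mol. Over 172 counted steps of this class, the median shift is -6.0 kcal/mol, with eight of ten between -6.7 kcal/mol and -5.1 kcal/mol; this step, one of those counted, lies inside that span. For a further step in this class, take 6.0 kcal/mol off the value at B3LYP-D3(BJ)/def2-SVP, and the result estimates its reaction energy at B3LYP-D3(BJ)/def2-TZVP, give or take 0.9 kcal/mol (how far the span above reaches from its median); what the margin covers is the shift's spread among the counted steps, not the error of either level. Worked on this step, -5.7 kcal/mol less 6.0 kcal/mol makes -11.7 kcal/mol, against -12.1 kcal/mol at B3LYP-D3(BJ)/def2-TZVP, 0.4 kcal/mol away, inside the margin.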